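Start with what sits on the reacting atoms. In `COC(=O)[C:9](C#N)=[N+:1]=[N-:3]` the carbon C9 carries a methyl ester group and a cyano group beside the diazo unit N1-N3. In `C[C:2]#[C:4]Br` the triple bond runs between C2, which bears a methyl group, and C4, which bears the bromine. Two bonds form: C9-C2 is a new bond, and N3-C4 is a new bond. That gives `COC(=O)[C@:9]1(C#N)[N:1]=[N:3][C:4](Br)=[C:2]1C`, in which C9 is bonded to four non-hydrogen atoms. At the saddle point the reacting atoms form a ring of five atoms, with the ester carbonyl group s-trans to the reacting C9-N1 double bond.

The forecaster reasoned that ester and cyano group together make the diazo compound electron-poor and deactivate its carbon end. It reasoned that methyl and bromine polarise the alkyne only weakly, so that the electronic match of the two partners should be mediocre and the barrier pushed up. The fully substituted C9 was expected to add something on top. For the reaction energy the forecaster argued that a triple bond is traded for a double bond and two new single bonds while an energy-rich diazo unit is used up, so that the step should release a good deal of energy. It thought that the two groups on C9 stabilise the free diazo compound and that this should temper the release.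

Now the energies, and with them a convention: the level is ωB97M-V/def2-TZVP//B3LYP-D3(BJ)/def2-SVP in the gas phase and the energies are given in electronic energy, unless something else is named; a barrier is counted from the separated molecules. For this saddle point the calculation finds a barrier of 22.5 kcal/mol in electronic energy above the separated molecules at ωB97M-V/def2-TZVP//B3LYP-D3(BJ)/def2-SVP in the gas phase. The blind forecast of 24.0 kcal/mol for the barrier in electronic energy above the separated molecules at ωB97M-V/def2-TZVP//B3LYP-D3(BJ)/def2-SVP in the gas phase lies 1.5 kcal/mol over the calculated value and counts as a hit. Across the whole step comes a -46.2 kcal/mol reaction energy in electronic energy between the separate, relaxed molecules of the two sides at ωB97M-V/def2-TZVP//B3LYP-D3(BJ)/def2-SVP in the gas phase. On that second quantity, the blind forecast of -38.0 kcal/mol for the reaction energy in electronic energy between the separate, relaxed molecules of the two sides at ωB97M-V/def2-TZVP//B3LYP-D3(BJ)/def2-SVP in the gas phase lies 8.2 kcal/mol over the calculated value.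

That barrier is one way of quoting this saddle point. The two partners can also settle into a complex, and starting the count there yields a barrier of 28.4 kcal/mol in electronic energy above the complex of the two partners at ωB97M-V/def2-TZVP//B3LYP-D3(BJ)/def2-SVP in the gas phase. At the level of the geometry itself, counted from the complex of the two partners the barrier in electronic energy at B3LYP-D3(BJ)/def2-SVP in the gas phase is 8.8 kcal/mol higher than counted from the separated molecules. One caution: in a basis of this size each partner borrows the other's basis functions once the two are close, which lowers the complex and the transition state by a few kcal/mol against the separated molecules (basis-set superposition).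

Next, the method applied to the same structures: with the saddle point and the minima on both sides kept as optimised at B3LYP-D3(BJ)/def2-SVP, the barrier in electronic energy above the separated molecules in the gas phase comes to 16.6 kcal/mol at B3LYP-D3(BJ)/def2-SVP, 23.5 kcal/mol at B3LYP/6-31G(d), 20.4 kcal/mol at M06-2X/6-31G(d) and 22.5 kcal/mol at ωB97M-V/def2-TZVP. Against the geometry's own level, going from B3LYP-D3(BJ)/def2-SVP to B3LYP/6-31G(d)//B3LYP-D3(BJ)/def2-SVP, in electronic energy in the gas phase, raises the barrier, counted from the separated molecules, by 6.8 kcal/mol. Likewise, going from B3LYP-D3(BJ)/def2-SVP to M06-2X/6-31G(d)//B3LYP-D3(BJ)/def2-SVP, in electronic energy in the gas phase, raises the barrier, counted from the separated molecules, by 3.8 kcal/mol.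

Last, the surroundings. For toluene, going from the gas phase to a conductor-like polarizable continuum model of toluene at B3LYP-D3(BJ)/def2-SVP, in electronic energy, raises the barrier, counted from the separated molecules, by 1.5 kcal/mol, and going from the gas phase to the SMD (solvation model based on density) continuum model of toluene at B3LYP-D3(BJ)/def2-SVP, in electronic energy, raises the barrier, counted from the separated molecules, by 1.2 kcal/mol. For acetonitrile, going from the gas phase to a conductor-like polarizable continuum model of acetonitrile at B3LYP-D3(BJ)/def2-SVP, in electronic energy, raises the barrier, counted from the separated molecules, by 2.8 kcal/mol, and going from the gas phase to the SMD (solvation model based on density) continuum model of acetonitrile at B3LYP-D3(BJ)/def2-SVP, in electronic energy, raises the barrier, counted from the separated molecules, by 2.0 kcal/mol.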